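Read the drawing group by group, starting from the ring on the left: `COC(=O)O[C:5]1=[CH:7][C@@H:9](OC)[C:4]1=O>>COC(=O)O[C:5](/[CH:7]=[CH:9]\OC)=[C:4]=O`. The ring has four atoms, all of them carbon. C4 is the ring carbonyl carbon. C5 sits next to it and carries a methyl carbonate group through an oxygen. C7 comes next along the ring, carries one hydrogen and shares the ring double bond with C5. C9 is bonded to both C7 and C4, and it carries one hydrogen and a methoxy group.

On the right the ring is gone. A chain now runs from the methoxy group through C9 and C7 to C5. C5 still holds the carbonate oxygen, and C4 stands between C5 and the carbonyl oxygen as the middle carbon of a ketene. The methoxy group and C5 are drawn cis across the new double bond. The carbonate group and the methoxy group keep their own bonds on both sides of the arrow.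

Setting the two sides next to each other gives the list of changes. C4-C9 breaks. C4-C5 rises to a double bond and C7-C9 rises to a double bond, while C5-C7 drops to a single bond.

As drawn, from left to right, this step is an electrocyclic ring opening of a cyclobutenone to a vinylketene.

What would a chemist guess from the drawing alone? The forecaster reasoned that the methoxy group must rotate inward toward the ketene to reach this product. Outward rotation would let its lone pair help the breaking bond. The forecaster expected inward rotation to give up that help and to add repulsion against the ketene carbonyl. The forecaster expected a barrier somewhat above that of the unsubstituted ring opening.

The forecaster judged that neither the reactant side nor the product side would dominate at the transition state. The forecaster concluded that the transition state would be central. The forecaster pictured the bond breaking and the twisting as one continuous motion through a single saddle. That picture should give a path in one stage, with no hidden intermediate.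

Now to the calculation. Unless something else is named, an energy here is an electronic energy at B3LYP-D3(BJ)/def2-SVP in the gas phase, and a barrier is counted from the minimum at the reactant end of the path. The bond orders are of Wiberg's kind, in the IAO basis and the charges are IAO charges.

The bond to watch is C4-C9, the one that breaks. Look at it in the middle of the stretch where the bonds change. At 49% of the stretch of the path in which the bonds change the electronic energy at B3LYP-D3(BJ)/def2-SVP in the gas phase is 33.1 kcal/mol above the minimum at the reactant end of the path, with C4-C9 at 2.15 Å (bond order 0.40).

Where does the transition state lie? The transition state comes at 51% of the stretch of the path in which the bonds change.

How high is that saddle? The climb to it comes out as a 33.2 kcal/mol barrier in electronic energy above the minimum at the reactant end of the path at B3LYP-D3(BJ)/def2-SVP in the gas phase. Beside it the calculation sets a 39.4 kcal/mol barrier in electronic energy above the minimum at the reactant end of the path at ωB97M-V/def2-TZVP//B3LYP-D3(BJ)/def2-SVP in the gas phase. On the height of the climb, the blind forecast of 28.0 kcal/mol for the barrier in electronic energy above the minimum at the reactant end of the path at B3LYP-D3(BJ)/def2-SVP in the gas phase came out 5.2 kcal/mol too low.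

How far has the breaking bond come around there? C4-C9 is half changed at 45% of the stretch of the path in which the bonds change. The blind forecast that the transition state would be central holds: judged by how far the bond changes have come, the transition state is central.

The same ring bond deserves one more look, near the close of the stretch. At 97% of the stretch of the path in which the bonds change the electronic energy at B3LYP-D3(BJ)/def2-SVP in the gas phase is 14.8 kcal/mol above the minimum at the reactant end of the path, with C4-C9 at 2.61 Å (bond order 0.08). At 97% of that stretch the path is not yet at its end: the energy there lies 13.8 kcal/mol above the minimum at the product end of the path. The calculation gives a reaction energy of 1.0 kcal/mol in electronic energy between the minima at the two ends of the path at B3LYP-D3(BJ)/def2-SVP in the gas phase.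

And what shape does the whole path have? The blind forecast that the path would run in one stage holds: the path runs in one stage.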